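The drawn step is `O=C(/C=C/C(=O)O)/[CH:7]=[CH:8]/C(=O)O.[CH:5]1C[CH:1]=[CH:6][CH:4]=1.c1(NC(=S)Nc2cc(C(F)(F)F)cc(c2)C(F)(F)F)cc(cc(C(F)(F)F)c1)C(F)(F)F>>OC(=O)[C@@H:8]1[C@H:7]([C@H:5]2[CH:4]=[CH:6][C@@H:1]1C2)C(/C=C/C(=O)O)=O.N(C(Nc1cc(C(F)(F)F)cc(c1)C(F)(F)F)=S)c1cc(cc(c1)C(F)(F)F)C(F)(F)F`. On the substrate, C7 carries the ketone carbonyl and C8 carries a carboxylic acid group; past the ketone stands another carbon-carbon double bond with a carboxylic acid group of its own. On the cyclopentadiene, C5 and C1 are the two ends of the diene, and the ring methylene joins them. The diaryl thiourea stands unchanged on both sides, with trifluoromethyl groups on its two aryl rings.

The reaction is a Diels-Alder reaction of an unsaturated carbonyl compound with a thiourea beside it.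

Two bonds form: C7-C5 is one new bond, C8-C1 the other new bond. C8-C7 becomes a single bond, C5-C4 drops to a single bond, C6-C1 becomes a single bond and C4-C6 turns into a double bond.

The forecaster was shown the drawings, the bonds that change, the method and what was asked, but no number. The forecaster reasoned that the ketone should be the stronger acceptor of the two groups on the reacting alkene, above all with thiourea binding at the ketone. The forecaster judged the carbon beta to the ketone to be the more electrophilic end, and it expected the diene to attack C8 first through C1. The forecaster pictured a single transition state with C8-C1 substantially formed, and it expected C7-C5 to be well behind. The forecaster expected a barrier below that of a simple enone, since both groups should make the alkene electron-poor. The forecaster judged cyclopentadiene a reactive diene with a low intrinsic barrier.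

How high is the climb?

Coordinates and energies were produced by a neural network potential named OrbMol v2. The potential was trained to match ωB97M-V/def2-TZVPD. A small network taught on similar steps at the potential's target DFT level corrected geometries and energies alike.

What does the transition state look like? The computed structure has lengths of 2.26 Å for C7-C5 and 2.20 Å for C8-C1 at the saddle point. The guess of 2.62 Å for C7-C5 came out 0.36 Å too long. As for the bond at C8, the forecast of 2.07 Å for C8-C1 came out 0.13 Å too short.

GFN2-xTB gave the Wiberg bond orders. The two forming bonds show a bond order of 0.29 for C7-C5 at the saddle point and a bond order of 0.31 for C8-C1. The reacting double bond of the substrate shows a bond order of 1.42 for C8-C7. Around the diene carbons, the same structure has a bond order of 1.46 for C5-C4, a bond order of 1.40 for C4-C6 and a bond order of 1.44 for C6-C1. Turning to the product, the optimised structure shows a C7-C5 separation of 1.58 Å at the product end and a C8-C1 distance of 1.58 Å at the product end.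

Counting starts at the reactant-side minimum, with gas-phase electronic energy; in that minimum the molecules form a single complex. This step has a barrier of 10.7 kcal/mol. The blind guess of 10.0 kcal/mol for the barrier proved 0.7 kcal/mol too low. The balance of the step comes out as an energy change of -25.7 kcal/mol, from the first minimum to the last, where the products remain together as one complex. The barrier is counted from one conformer and arrangement of the partners, and a lower one may exist. The drawing leaves out a hydrogen bond from a hydrogen on nitrogen of the diaryl thiourea to a carbonyl oxygen (two bonds from C8), present at all three points.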